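The 4-fluorophenyl member: `CC[C@@:5]1(c2ccc(F)cc2)[CH2:2][C:4](=O)[O:3]1>>CC[C:5](c1ccc(F)cc1)=[O:3].O=[C:4]=[CH2:2]`. The 3,5-difluorophenyl member: `CC[C@@:5]1(c2cc(F)cc(F)c2)[CH2:2][C:4](=O)[O:3]1>>CC[C:5](c1cc(F)cc(F)c1)=[O:3].O=[C:4]=[CH2:2]`. The pair shown is made of two reactions of a single class: from left to right as drawn, a [2+2] cycloreversion of a beta-lactone to a ketene and a carbonyl compound each time.

Both reactions have one molecule on the left-hand side, with a four-membered lactone ring in it, and two molecules on the right-hand side, one of which is ketene in each case. In the ring, the methylene carbon C2 links the fully substituted carbon C5 to the carbonyl carbon C4, and the ring oxygen O3 joins C4 back to C5. On the left-hand side, C5 bears an ethyl group and an aryl group. On the right-hand side, C2 and C4 belong to ketene, while C5 and O3 form the carbonyl unit of an aryl ethyl ketone. Two ring bonds are gone: C2-C5 breaks and O3-C4 breaks. C2-C4 rises to a double bond, and C5-O3 rises to a double bond. The one group changed is the aryl group, 4-fluorophenyl in the 4-fluorophenyl member and 3,5-difluorophenyl in the 3,5-difluorophenyl member. On the left-hand side it stands directly on C5, an atom whose bonds to C2 and O3 both change. On the right-hand side it stands on the same atom, now the carbonyl carbon of the ketone, and ketene carries no aryl group. The fluorine atoms stand further off, at ring position four in the 4-fluorophenyl member and at ring positions three and five in the 3,5-difluorophenyl member, counted from the ring carbon bonded to C5.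

Either member's reaction energy is a difference between the separate, relaxed molecules of the two sides: right-hand side less left-hand side; what is compared throughout is the electronic reaction energy in the gas phase; lower means further towards the negative; at 1.0 kcal/mol or less apart, two reaction energies are too close to call; the four numbers rest on the structures optimised at B3LYP-D3(BJ)/def2-SVP. Taken at B3LYP-D3(BJ)/def2-SVP, the reaction energy is 25.2 kcal/mol in the 4-fluorophenyl member's case and 26.3 kcal/mol in the 3,5-difluorophenyl member's: a difference of 1.1 kcal/mol, and the 4-fluorophenyl member lies lower. The reaction energies at ωB97M-V/def2-TZVP are 26.7 kcal/mol (the 4-fluorophenyl member) and 27.8 kcal/mol (the 3,5-difluorophenyl member); the two differ by 1.1 kcal/mol, with the 4-fluorophenyl member the lower. The difference, the 3,5-difluorophenyl member's reaction energy less the 4-fluorophenyl member's, is what a formal exchange would cost or give: the 3,5-difluorophenyl member's reaction forwards together with the 4-fluorophenyl member's backwards. The shifts from B3LYP-D3(BJ)/def2-SVP to ωB97M-V/def2-TZVP are +1.5 kcal/mol (the 4-fluorophenyl member) and +1.5 kcal/mol (the 3,5-difluorophenyl member): the difference stays at +1.1 kcal/mol, the same to the tenth. Within the class (170 counted pairs from 138 reactions), 0.8 kcal/mol is the median size of a difference's change, 1.0 kcal/mol that of a reaction energy's shift; in eight pairs out of ten the change is 1.4 kcal/mol or less; ranking is possible at B3LYP-D3(BJ)/def2-SVP for 136 pairs: at ωB97M-V/def2-TZVP the ranking comes out the same in 126, opposite in none, too close to call in 10; this pair was itself counted. If the pair is a new one of this class, the difference at B3LYP-D3(BJ)/def2-SVP serves as the estimate at ωB97M-V/def2-TZVP, to within 1.4 kcal/mol eight times out of ten; the lower member stays the lower in 126 of 136 pairs that can be ranked; for a single reaction energy the median shift is 1.0 kcal/mol, above the difference's 0.8 kcal/mol yet under two times that; agreement between the two settings is counted; the accuracy of either level is a separate matter. The rule holds exactly here: the difference is the same to the tenth at both settings; at B3LYP-D3(BJ)/def2-SVP as at ωB97M-V/def2-TZVP, the lower reaction energy belongs to the 4-fluorophenyl member.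

How often such an estimate holds was counted on some computed cases of the class; for further cases it may hold less often.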